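The forecaster could see the structures of this step, the two bonds that change, the level and the medium, and it saw no number of the calculation. The step as drawn is `c1ccc(/C=C(\CC)[C@@H]2C[C@H]2[N:4](C2CC3(CN(S(C)(=O)=O)C3)C2)CCC[CH2:8][Br:6])cc1>>C(/[C@@H]1C[C@H]1[N+:4]1([CH2:8]CCC1)C1CC2(CN(C2)S(C)(=O)=O)C1)(CC)=C\c1ccccc1.[Br-:6]`. The reaction is a cyclisation in which an amine drives out bromide from its own chain. In the reactant N4 is a neutral tertiary amine nitrogen. It bears a cyclopropane ring, a cyclobutane ring of the spiro unit and a bromobutyl chain whose terminal carbon C8 carries Br6. N4-C8 forms and C8-Br6 breaks. The product carries a five-membered ring around a positively charged nitrogen, and bromide leaves as an anion. The methylsulfonyl group and the phenyl-bearing alkene lie outside the bonds that change.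

The forecaster reasoned that a neutral molecule becomes a separated ion pair in this step. It argued that this charge separation should count against the closure. It judged the short tether favourable. Bromide was expected to be a good leaving group, and the primary carbon C8 should be an easy target. It assumed that only a few chain rotations would be frozen. Against this, the forecaster thought N4 a poor nucleophile, since the cyclopropyl substituent should give its lone pair more s character. It weighed these factors and concluded with one figure for the free energy barrier. The forecaster pictured a transition state that would carry much of the charge separation. It expected a strongly stretched C8-Br6 and an N4-C8 bond longer than in the product. It guessed a length for each of the two.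

Both energies and geometries stem from a neural network potential named OrbMol v2. In what follows, gas-phase free energy (low modes after Grimme, at 298 K and 1 atm) is meant, counted from the minimum on the reactant side, unless said otherwise. The step as a whole carries a reaction energy that comes to 4.1 kcal/mol between the minima at either end, the products lying together as an ion pair. Its saddle point stands with a barrier that comes to 26.1 kcal/mol. The blind guess of 24.0 kcal/mol for the barrier lies 2.1 kcal/mol under the calculated value. The path started from one initial conformer.

Now the two changing bonds. GFN2-xTB supplied the Wiberg bond orders. The computation finds N4-C8 with a bond order of 0.35 in the transition structure, beside C8-Br6 with a bond order of 0.52. The carbon-bromine bond appears in the optimised structures with C8-Br6 of length 1.95 Å at the path's reactant end and C8-Br6 measuring 2.54 Å at the transition state. The forecast of 2.65 Å for C8-Br6 is 0.11 Å longer than the calculated value. The new nitrogen-carbon bond shows N4-C8 measuring 1.54 Å at the product end of the path and N4-C8 measuring 1.99 Å at the saddle point. The guess of 2.08 Å for N4-C8 is 0.09 Å longer than the calculated value. The potential was fitted to ωB97M-V with def2-TZVPD. The uphill reaction energy belongs to the gas phase. A polar solvent stabilises the ammonium and bromide ions, and there such a ring closure runs downhill.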